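Question: for the fragmentation `[H]/N=[C:7](N)\[C:1](C)=[C:5](\C)[CH:3]=O>>C[C:5]#[C:1]C.[H]/N=[C:7](/N)[CH:3]=O`, how high is the barrier, how long are the breaking bonds at the transition state, and where does that transition state stand between the two sides?

The forecaster thought at once of a four-centre exchange of single bonds among carbon atoms. It reasoned that such an exchange would have poor orbital overlap, and it expected no help from a metal or a heteroatom. The forecaster argued that two strong bonds between unsaturated carbons would be given up along with the conjugation over the alkene, and that the return would be one weak single bond and one pi bond of the alkyne. The forecaster assumed that the back reaction would be costly in its own right, so it expected the forward barrier to be very high. On the geometry, the forecaster reasoned that the formyl group should migrate readily because its carbonyl pi system could bridge. It therefore expected C5-C3 to be the more stretched of the two breaking bonds, and it expected C7-C1 to be stretched by a smaller amount. The forecaster concluded that the transition state should be late, because it expected a strongly endothermic step with both breaking bonds well elongated.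

What the drawn structures say is this. In the reactant `[H]/N=[C:7](N)\[C:1](C)=[C:5](\C)[CH:3]=O`, the amidine carbon C7 is bonded to C1 and the formyl carbon C3 is bonded to C5. In the products `C[C:5]#[C:1]C` and `[H]/N=[C:7](/N)[CH:3]=O`, C7 and C3 are bonded to each other. So C7-C3 forms, C7-C1 breaks and C5-C3 breaks. The reacting atoms form a ring of four atoms at the transition state.

The RGD1 data set gives the saddle point and the energies: electronic energies at B3LYP-D3/TZVP in the gas phase, each side as the set optimised it, each molecule on its own. Ours, on the set's geometries, are the bond orders (Wiberg, IAO basis) and the IAO charges, at B3LYP-D3(BJ)/def2-SVP. The set assigned the saddle point to this reaction with a trained classifier, and it reports no path followed from it at a DFT level.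

The geometry comes before the energies. The amidine side of the ring has C7-C1 measuring 2.21 Å at the transition state. On that distance, the forecast of 1.90 Å for C7-C1 came out 0.31 Å too short. The formyl side has C5-C3 measuring 1.59 Å. The forecast of 2.20 Å for C5-C3 came out 0.61 Å too long. The two breaking bonds set side by side: the bond order of C5-C3 at the transition state, 0.76, is larger than that of C7-C1, 0.24. The new bond shows C7-C3 measuring 1.84 Å at the transition state, with a C7-C3 bond order of 0.56. Between the two alkene carbons the calculation finds a C1-C5 bond order of 2.00.

Now the energies. The saddle point stands at an 87.5 kcal/mol barrier above the reactant. As to the height, the blind forecast of 108.0 kcal/mol for the barrier came out 20.5 kcal/mol too high. The step as a whole comes with a 34.7 kcal/mol reaction energy. The way back has a reverse barrier of 52.8 kcal/mol above the separate products.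

What remains is how far each bond has come. In shares of the change, C7-C1 has made 76% of its change in bond order at the transition state, and C5-C3 has made 26% of its change in bond order. For the new bond, C7-C3 has made 57% of its change in bond order. Over all three, the three forming and breaking bonds have made 53% of their change in bond order on average. On the place of the saddle point between the two sides, the blind forecast that the transition state would be late does not hold: the transition state is central.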